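Exam question: follow `[CH:7]#[N+:8][CH2-:6].COC(C[C:4]#[CH:2])OC>>COC(C[C:4]1=[CH:2][CH:7]=[N:8][CH2:6]1)OC` along its path, and state where the transition state lies, how high the barrier stands and how the bonds change.

The answer starts at the reactant end, with two molecules as drawn. The molecule `[CH:7]#[N+:8][CH2-:6]` is a chain of three heavy atoms. Its terminal carbon C7 carries one hydrogen and is joined by a triple bond to N8, which bears the formal positive charge. N8 is joined by a single bond to C6, a methylene end that bears the formal negative charge. The molecule `[CH:2]#[C:4]CC(OC)OC` has a terminal triple bond: C2 carries one hydrogen, and C4 carries the side chain, a methylene carbon leading to a carbon with two methoxy groups. The side chain is drawn alike on both sides of the arrow.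

Comparing the two sides of the arrow gives the bonds that change. Two bonds form, C7-C2 and C6-C4. C2-C4 and C7-N8 are each triple in the reactants and drawn double in the product. C7 and C2 each keep their hydrogen, and C6 keeps its two. The product as drawn holds a five-membered ring with one nitrogen in it, and it bears no formal charge. The step drawn here, read from left to right, is a 1,3-dipolar cycloaddition of a nitrile ylide to an alkyne.

Still open are the energy of this path and the timing of the two new bonds. In what comes, energies are given in electronic energy at B3LYP-D3(BJ)/def2-SVP in the gas phase, unless something else is named, and a barrier is counted from the complex of the two partners. Likewise, by bond order is meant the Wiberg bond order in the IAO basis.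

The atoms to watch are C7 with C2 and C6 with C4. At 2% of the stretch of the path in which the bonds change the electronic energy at B3LYP-D3(BJ)/def2-SVP in the gas phase is 10.5 kcal/mol above the complex of the two partners, with C7-C2 at 2.71 Å (bond order 0.07), C6-C4 at 2.73 Å (0.06).

Where does the transition state lie? The transition state lies at 26% of the stretch of the path in which the bonds change.

How high is the barrier? The calculation gives a barrier of 14.3 kcal/mol in electronic energy above the complex of the two partners at B3LYP-D3(BJ)/def2-SVP in the gas phase, beside a barrier of 14.7 kcal/mol in electronic energy above the complex of the two partners at ωB97M-V/def2-TZVP//B3LYP-D3(BJ)/def2-SVP in the gas phase.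

How far have the bond changes come at that saddle point? Judged by how far the bond changes have come at the transition state, 20% on average (under 40% early, over 60% late), the transition state is early; the per cent of the stretch says where it lies on the way, which is another measure.

Do C7-C2 and C6-C4 change together or one after the other? Along the path C6-C4 and C7-C2 change together. In the computed path, C7-C2 is half changed at 50% of the stretch of the path in which the bonds change, and C6-C4 is half changed at 48% of that stretch. Along the path the bonds change in one stage.

Take C7, C2, C6 and C4 once more. At 96% of the stretch of the path in which the bonds change the electronic energy at B3LYP-D3(BJ)/def2-SVP in the gas phase is 67.4 kcal/mol below the complex of the two partners, with C7-C2 at 1.62 Å (bond order 1.02), C6-C4 at 1.66 Å (0.95). The point at 96% of that stretch is not the path's end: its energy stands 19.3 kcal/mol above the minimum at the product end of the path. The path as a whole has a reaction energy of -86.7 kcal/mol in electronic energy between the minima at the two ends of the path at B3LYP-D3(BJ)/def2-SVP in the gas phase.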